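I start with what is drawn. The diene is `[CH2:1]=[CH:3]/[CH:5]=[CH:4]/Br`, and its bromine sits on C4, one end of the four-carbon chain. The other end, C1, is a plain methylene. The partner is `[CH2:2]=[CH:9]C=O`, with the aldehyde group on C9 and a free methylene at C2. Two bonds form: C1-C2 closes, and C4-C9 closes. C3-C5 rises to a double bond. C1-C3, C5-C4 and C2-C9 each drop to a single bond. The product `O=C[C@@H]1CCC=C[C@H]1Br` carries bromine and aldehyde on neighbouring ring carbons. At the saddle point the reacting atoms form a ring of six atoms, and this path is the exo one, with the aldehyde's carbonyl group s-cis to the reacting C2-C9 double bond.

Now the expectation from the structures alone. The forecaster reasoned that the carbonyl group pulls electron density out of the alkene and that this should bring the barrier down. It thought the bromine would matter little electronically. The forecaster argued that the exo shape and the bromine beside the forming bond should push the barrier somewhat above that of the parent reaction. For the reaction energy, the forecaster reasoned that two pi bonds would be traded for two sigma bonds, so the release should be that of an ordinary cycloaddition of this type.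

I need an energy, and first its convention: what follows is electronic energy at ωB97M-V/def2-TZVP on geometries from B3LYP-D3(BJ)/def2-SVP in the gas phase wherever nothing else is named, with each barrier counted from the separated molecules. For this saddle point I get a barrier of 17.2 kcal/mol in electronic energy above the separated molecules at ωB97M-V/def2-TZVP//B3LYP-D3(BJ)/def2-SVP in the gas phase. On the height: the blind forecast of 21.0 kcal/mol for the barrier in electronic energy above the separated molecules at ωB97M-V/def2-TZVP//B3LYP-D3(BJ)/def2-SVP in the gas phase came out 3.8 kcal/mol too high. The blind forecast of -37.0 kcal/mol for the reaction energy in electronic energy between the separate, relaxed molecules of the two sides at ωB97M-V/def2-TZVP//B3LYP-D3(BJ)/def2-SVP in the gas phase came out 10.1 kcal/mol too high.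

Next I change the kind of energy, step by step. Zero-point energy comes in, giving a barrier of 19.4 kcal/mol in electronic energy with zero-point energy above the separated molecules at ωB97M-V/def2-TZVP//B3LYP-D3(BJ)/def2-SVP in the gas phase. Then comes a barrier of 18.4 kcal/mol in enthalpy above the separated molecules at ωB97M-V/def2-TZVP//B3LYP-D3(BJ)/def2-SVP in the gas phase. The harmonic free energy yields a barrier of 32.2 kcal/mol in free energy (harmonic, 1 atm) above the separated molecules at ωB97M-V/def2-TZVP//B3LYP-D3(BJ)/def2-SVP in the gas phase. With the low modes treated differently I find a barrier of 32.7 kcal/mol in free energy (low modes after Grimme, 1 atm) above the separated molecules at ωB97M-V/def2-TZVP//B3LYP-D3(BJ)/def2-SVP in the gas phase. The standard state of a free energy for dissolved species is a fixed concentration of one mole per litre for every species, in place of a fixed gas pressure. Under that convention the same saddle point shows a barrier of 30.8 kcal/mol in free energy (low modes after Grimme, 1 M) above the separated molecules at ωB97M-V/def2-TZVP//B3LYP-D3(BJ)/def2-SVP in the gas phase.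

Now other levels on the same geometries: the barrier in electronic energy above the separated molecules in the gas phase, always with the saddle point and the minima on both sides as optimised at B3LYP-D3(BJ)/def2-SVP, comes to 9.6 kcal/mol at B3LYP-D3(BJ)/def2-SVP, 9.2 kcal/mol at B3LYP-D3(BJ)/6-31G(d), 7.8 kcal/mol at PBE0-D3(BJ)/def2-SVP, 17.5 kcal/mol at ωB97X-D/def2-TZVP and 17.2 kcal/mol at ωB97M-V/def2-TZVP. The solvent models are what remains. For acetonitrile, going from the gas phase to the SMD (solvation model based on density) continuum model of acetonitrile at B3LYP-D3(BJ)/def2-SVP, in electronic energy, moves the barrier, counted from the separated molecules, by 0.7 kcal/mol, which counts as about the same. For toluene, going from the gas phase to the SMD (solvation model based on density) continuum model of toluene at B3LYP-D3(BJ)/def2-SVP, in electronic energy, moves the barrier, counted from the separated molecules, by 0.4 kcal/mol, which counts as about the same.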